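Student: What does the barrier of this step come to, and what do I allow for on a next step like it?

Tutor: Begin with the drawing, `C/[C:2](N)=[CH:1]\C[N:8]=[C:6]=O>>C[C:2]1(N)[C:6](=O)[N:8]2C[CH:1]21`: C2 carries a methyl group and an amino group, and its double-bond partner C1 carries one hydrogen and a methylene group, which is bonded to N8. That nitrogen belongs to an isocyanate group, in which N8 is double-bonded to C6 and C6 is double-bonded to oxygen. A carbon-carbon bond forms, a carbon-nitrogen bond forms, a carbon-carbon double bond becomes a single bond and a carbon-nitrogen double bond becomes a single bond: this step and the other members of its class, steps that start from one molecule, taken from a public data set and computed anew, share this pattern of bonds. Of a structure only the changing bonds, and which of them have an atom in common, decide on membership; 9 non-hydrogen atoms is the largest member's size. The reactant is one open chain, so both new bonds join atoms of the same molecule. C2-C6 forms, joining the carbon with the amino group to the isocyanate carbon. C1-N8 forms, joining the other alkene carbon to the isocyanate nitrogen. C2-C1 drops to a single bond, and N8-C6 drops to a single bond. The product has a four-membered ring of C2, C6, N8 and C1, fused along C1-N8 to a three-membered ring completed by the methylene carbon. C2 now bears the methyl group, the amino group, C1 and C6. C6 is now an amide carbonyl carbon, and N8 now bears three carbons: C6, C1 and the methylene carbon.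

Gas phase, electronic energies, barriers from the minimum at the reactant end of the path; the geometries come from B3LYP-D3(BJ)/def2-SVP. Between B3LYP/def2-SVP and B3LYP-D3(BJ)/def2-SVP this step's barrier moves by -1.1 kcal/mol: from 61.9 kcal/mol to 60.8 kcal/mol. Of its class 91 steps are computed alike: for them that move has a median of -0.4 kcal/mol, and eight of ten lie between -1.6 kcal/mol and +0.5 kcal/mol: this step lies inside that span. In the median the class hardly moves, by -0.4 kcal/mol: what matters is the allowance; what carries over to a next step computed alike is the barrier at B3LYP/def2-SVP plus the class's median, with an allowance of 1.2 kcal/mol, as an estimate of the barrier at B3LYP-D3(BJ)/def2-SVP: it held in eight of ten or more of these steps. Taken as it is, this step's barrier at B3LYP/def2-SVP misses the one at B3LYP-D3(BJ)/def2-SVP by 1.1 kcal/mol; the class's median added gives a sum of 61.5 kcal/mol, 0.7 kcal/mol away: within the allowance. The 91 steps counted include this step.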